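In the reactant, `C=[C:7]1[O:1][C:4](=O)[C@:6]1(C)C(=O)OCC`, C7 carries an exocyclic methylene group, C4 a carbonyl oxygen, and C6 a methyl group and an ethyl ester group; O1 links C4 and C7 and bears no group of its own. The reaction as drawn is `C=[C:7]1[O:1][C:4](=O)[C@:6]1(C)C(=O)OCC>>C=[C:7]=[O:1].CCOC(=O)[C:6](C)=[C:4]=O`. The step drawn here, read from left to right, is a [2+2] cycloreversion of a 4-alkylidene beta-lactone to two ketenes. One molecule gives two, and no formal charge is drawn on either side. The ring of the reactant has four members, O1, C4, C6 and C7, and its four ring bonds are all single as drawn. All four of them change in this step. The C6-C7 bond breaks, and the C4-O1 bond breaks. These two bonds share no atom, so the ring parts into two pairs of atoms, O1 with C7 and C4 with C6. O1-C7 rises to a double bond, and C6-C4 rises to a double bond. No bond joins two atoms that were apart in the reactant. The exocyclic methylene group at C7 and the carbonyl oxygen at C4 are drawn in place on both sides, and the ethyl ester group takes no part in the bonds that change. What is new in `C=[C:7]=[O:1]` is O1 as a terminal atom, doubly bonded to C7, which also keeps its double bond to the methylene carbon. What is new in `CCOC(=O)[C:6](C)=[C:4]=O` is the double bond from C6 to C4, which leaves C4 with double bonds to C6 and to its oxygen, and C6 with the methyl group and the ester group beside that bond. C6, a stereocentre as drawn in the reactant, is no stereocentre in this product. Both barriers are electronic energies in the gas phase, counted from the reactant at its lowest located minimum, on geometries from B3LYP-D3(BJ)/def2-SVP. At B3LYP-D3(BJ)/def2-SVP this step's barrier is 47.2 kcal/mol, at B3LYP-D3(BJ)/def2-TZVP 43.5 kcal/mol: a move by -3.7 kcal/mol. The 42 steps of its class computed alike show -4.1 kcal/mol in the median for that change, eight of ten between -4.5 kcal/mol and -3.4 kcal/mol: this step lies inside that span. What to allow for on a next step of this class computed alike: 0.7 kcal/mol around the barrier at B3LYP-D3(BJ)/def2-SVP with the class's median added, as in eight of ten or more of these steps. For this step the sum is 43.1 kcal/mol and the barrier at B3LYP-D3(BJ)/def2-TZVP 43.5 kcal/mol: 0.4 kcal/mol apart, within the allowance; taken as it is, the barrier at B3LYP-D3(BJ)/def2-SVP misses that at B3LYP-D3(BJ)/def2-TZVP by 3.7 kcal/mol; this step is one of the 42 steps counted.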